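I begin with the reactant of one member, `CO[C:3](=[CH2:2])[O:6][CH2:1][C:5](C(=O)N(C)C)=[CH2:4]`. C5 bears the dimethylcarbamoyl group. C5 is bonded to C1 and to C4. O6 links C1 to C3, and C3 also bears a methoxy group and the methylene end C2. The other reactant is `CO[C:3](=[CH2:2])[O:6][CH2:1][C:5](c1cccc([N+](=O)[O-])c1)=[CH2:4]`. It has a 3-nitrophenyl group on C5, and that is the one change. Now I draw the step: `CO[C:3](=[CH2:2])[O:6][CH2:1][C:5](C(=O)N(C)C)=[CH2:4]>>CO[C:3]([CH2:2][CH2:4][C:5](C(=O)N(C)C)=[CH2:1])=[O:6]`. C2-C4 forms and O6-C1 breaks. The group on C5 sits on neither of those bonds. It stands next to both reacting ends, C4 and C1. The reacting atoms form a ring of six atoms, and the transition state is a chair in both members.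

The forecaster reasoned that C2 would be the nucleophilic carbon. It expected some negative character to flow onto C4 and C5. The forecaster thought the dimethylcarbamoyl group would make C4 a better partner for C2. It reasoned that the carbonyl would stabilise the charge developing on C5. The forecaster argued that the 3-nitrophenyl ring could not delocalize that charge as a carbonyl would. It expected the dimethylcarbamoyl member to have the lower barrier. It judged that a group on C5 would have only a secondary influence on the gap.

The setting, unless another is named: electronic energy, ωB97M-V/def2-TZVP//B3LYP-D3(BJ)/def2-SVP, the gas phase, with a barrier measured from the reactant at its lowest located minimum. The blind forecast that the dimethylcarbamoyl member would have the lower barrier holds: the barrier in electronic energy above the reactant at its lowest located minimum at ωB97M-V/def2-TZVP//B3LYP-D3(BJ)/def2-SVP in the gas phase for the 3-nitrophenyl member, 23.4 kcal/mol, is higher than that for the dimethylcarbamoyl member, 21.8 kcal/mol. On the size of the gap, the blind forecast of 2.0 kcal/mol for the gap by which the dimethylcarbamoyl member would lie below the other, both barriers taken in electronic energy above the reactant at its lowest located minimum at ωB97M-V/def2-TZVP//B3LYP-D3(BJ)/def2-SVP in the gas phase, came out 0.4 kcal/mol too large, which counts as a hit. With the group on C5 changed from dimethylcarbamoyl to 3-nitrophenyl, the barrier in electronic energy above the reactant at its lowest located minimum at ωB97M-V/def2-TZVP//B3LYP-D3(BJ)/def2-SVP in the gas phase of the 3-nitrophenyl member lies 1.6 kcal/mol above that of the dimethylcarbamoyl member.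

Now I look at the two transition states. I take the forming bond now, at C4, the neighbour of C5. C2-C4 at the transition state of the 3-nitrophenyl member, 2.37 Å, is longer than that bond at the transition state of the dimethylcarbamoyl member, 2.28 Å. For its progress I need a scale, and the bond orders are of Wiberg's kind, in the IAO basis, at B3LYP-D3(BJ)/def2-SVP. The share of its change in bond order that C2-C4 has made at the transition state of the dimethylcarbamoyl member, 32%, and that at the transition state of the 3-nitrophenyl member, 30%, are about the same.

I turn to C1, the other neighbour of C5, and to the breaking bond. O6-C1 at the transition state of the 3-nitrophenyl member, 1.80 Å, is longer than that bond at the transition state of the dimethylcarbamoyl member, 1.72 Å. The share of its change in bond order that O6-C1 has made at the transition state of the dimethylcarbamoyl member, 36%, is smaller than that at the transition state of the 3-nitrophenyl member, 43%. Inside the first member I can set the two bonds against each other. O6-C1 and C2-C4 are about equally far along at the transition state of the dimethylcarbamoyl member.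

Where on the path does the saddle point sit? The transition state is early in both members.

Where does each step end? The products are `C=C(CCC(=O)OC)C(=O)N(C)C` and `C=C(CCC(=O)OC)c1cccc([N+](=O)[O-])c1`. The reaction energy in electronic energy between the reactant and the product, each at its lowest located minimum at ωB97M-V/def2-TZVP//B3LYP-D3(BJ)/def2-SVP in the gas phase for the dimethylcarbamoyl member, -39.1 kcal/mol, is lower than that for the 3-nitrophenyl member, -36.2 kcal/mol.

Now the breaking bond again: does the O6-C1 distance at the transition state go with the barrier?

In this pair the lower barrier in electronic energy above the reactant at its lowest located minimum at ωB97M-V/def2-TZVP//B3LYP-D3(BJ)/def2-SVP in the gas phase goes with the shorter O6-C1 distance at the transition state.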